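In `C[c:1]1c(=O)o[cH:7][cH:5][cH:2]1.c1csc([C:4]#[CH:8])c1>>C[C@@:1]12C(=O)O[C@@H:7]([CH:5]=[CH:2]1)[C:4](c1cccs1)=[CH:8]2` two bonds have to be made, C1-C8 and C7-C4, and no bond is drawn as breaking. C1 carries the methyl group and C7 carries the ring oxygen of the pyrone, while C4 carries the thiophene ring and C8 is the terminal alkyne carbon. Within the pyrone ring, C1-C2 and C5-C7 drop to single bonds and C2-C5 rises to a double bond. The alkyne bond C8-C4 ends as a double bond in the bridged product.

The step drawn here, read from left to right, is a Diels-Alder reaction of a 2-pyrone with an alkyne.

How high is the barrier of this step, and how far does its number move with what is counted and with how it is computed?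

Start from the plain case. Barriers are counted from the separated molecules; unless something else is named they are given in electronic energy, in the gas phase, at ωB97M-V/def2-TZVP//B3LYP-D3(BJ)/def2-SVP. For this saddle point the calculation finds a barrier in electronic energy above the separated molecules at ωB97M-V/def2-TZVP//B3LYP-D3(BJ)/def2-SVP in the gas phase that comes to 23.6 kcal/mol.

What happens to that figure once the vibrations enter? With the zero-point term the saddle point carries a barrier in electronic energy with zero-point energy above the separated molecules at ωB97M-V/def2-TZVP//B3LYP-D3(BJ)/def2-SVP in the gas phase that comes to 24.1 kcal/mol. Enthalpy is next, and here the step has a barrier in enthalpy above the separated molecules at ωB97M-V/def2-TZVP//B3LYP-D3(BJ)/def2-SVP in the gas phase that comes to 23.8 kcal/mol.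

What does the free energy say, with every mode treated as harmonic? The computed answer is a barrier in free energy (harmonic, 1 atm) above the separated molecules at ωB97M-V/def2-TZVP//B3LYP-D3(BJ)/def2-SVP in the gas phase that comes to 36.8 kcal/mol. Seen from the geometry's own level, going from electronic energy to free energy (harmonic, 1 atm) at B3LYP-D3(BJ)/def2-SVP in the gas phase raises the barrier, counted from the separated molecules, by 13.2 kcal/mol.

How much hangs on the low modes? Their separate treatment yields a barrier in free energy (low modes after Grimme, 1 atm) above the separated molecules at ωB97M-V/def2-TZVP//B3LYP-D3(BJ)/def2-SVP in the gas phase that comes to 38.0 kcal/mol.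

What remains is the standard state. The standard state of a free energy for dissolved molecules is the fixed reference concentration at which every dissolved species is counted. With the harmonic modes, the step then has a barrier in free energy (harmonic, 1 M) above the separated molecules at ωB97M-V/def2-TZVP//B3LYP-D3(BJ)/def2-SVP in the gas phase that comes to 34.9 kcal/mol. With the low modes treated apart, it has a barrier in free energy (low modes after Grimme, 1 M) above the separated molecules at ωB97M-V/def2-TZVP//B3LYP-D3(BJ)/def2-SVP in the gas phase that comes to 36.1 kcal/mol.

What moves when the geometries stay and the level of theory changes? On the geometries optimised at B3LYP-D3(BJ)/def2-SVP, the saddle point's and those of the minima on both sides, the barrier in electronic energy above the separated molecules in the gas phase comes to 19.2 kcal/mol at B3LYP-D3(BJ)/def2-SVP, 16.5 kcal/mol at PBE0-D3(BJ)/def2-SVP, 23.2 kcal/mol at ωB97X-D/def2-SVP and 23.6 kcal/mol at ωB97M-V/def2-TZVP. Taken one at a time, going from B3LYP-D3(BJ)/def2-SVP to PBE0-D3(BJ)/def2-SVP//B3LYP-D3(BJ)/def2-SVP, in electronic energy in the gas phase, lowers the barrier, counted from the separated molecules, by 2.7 kcal/mol. Beside it, going from B3LYP-D3(BJ)/def2-SVP to ωB97X-D/def2-SVP//B3LYP-D3(BJ)/def2-SVP, in electronic energy in the gas phase, raises the barrier, counted from the separated molecules, by 4.0 kcal/mol.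

Where does the step lead? The path ends with a reaction energy in electronic energy between the minima at the two ends of the path at B3LYP-D3(BJ)/def2-SVP in the gas phase that comes to -27.3 kcal/mol. The same path shows a reaction energy in electronic energy between the minima at the two ends of the path at ωB97M-V/def2-TZVP//B3LYP-D3(BJ)/def2-SVP in the gas phase that comes to -32.0 kcal/mol.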